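Here is the step as drawn: `c1cccc2c1cc(cc2)/[CH:2]=[CH:5]/[C:7](c1c(cccc1)[N+]([O-])=O)=O.COC(C[S-:4])=O>>C(=O)(C[S:4][C@H:2](c1cc2ccccc2cc1)/[CH:5]=[C:7](\c1c(cccc1)[N+]([O-])=O)[O-])OC`. On the left stand the substrate and the thioglycolate thiolate, which carries its negative charge on S4. In the substrate, C5 and C2 are joined by a double bond, C2 bears the naphthyl ring, and C7 carries the carbonyl oxygen and the nitro-bearing ring. On the right, S4 is bonded to C2 and the oxygen on C7 carries the negative charge. C2-S4 forms, C5-C2 becomes single, C7-C5 becomes double and the bond from C7 to its oxygen becomes single. The reaction is a conjugate addition of a thiolate to an unsaturated carbonyl compound.

What has to be known about this step? How large is the barrier, and how long is C2-S4 at the transition state? The forecaster was given the structures, the bonds that change, the method and the questions, but no number. The forecaster reasoned that the thiolate would remain a strong nucleophile in the gas phase, though the nearby ester group should temper it a little. It judged that the carbonyl group and the nitro-bearing ring would make the acceptor unusually good. It thought that the naphthyl group on C2 would cost some conjugation and that it would help accommodate the charge. The forecaster argued that part of the barrier would be the price of giving up contacts between the anion and the aryl and vinyl hydrogens. It reasoned that delocalising the charge into the enolate would be strongly favourable in the gas phase. The forecaster inferred a figure for the barrier from these points.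

For the distance, the forecaster expected a roughly thermoneutral to exergonic step with a strongly stabilised product anion. It concluded that the transition state should come early. It expected the forming bond to remain long beyond a normal sulfur-carbon single bond. It reasoned that sulfur would interact diffusely with the acceptor because of its size.

Now the calculation has to answer. Both geometries and energies rest on a neural network potential, OrbMol v2. The potential approximates ωB97M-V/def2-TZVPD. A small network trained on related steps at the potential's target DFT level corrected geometries and energies alike. Gas-phase electronic energy is meant, counted from the complex of both partners.

How high is the barrier, then? In the calculation the step faces a 5.2 kcal/mol barrier. The blind guess of 6.0 kcal/mol for the barrier proved 0.8 kcal/mol too high. And what is the balance between the two sides? The computed figure is a reaction energy that comes to 2.6 kcal/mol from the first minimum to the last. A single conformer and arrangement of the partners was followed, and a lower one may exist.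

What can be said of the bonds at the transition state? A definition is needed here: charges and Wiberg bond orders are those of GFN2-xTB. The saddle point shows a bond order of 0.41 for C2-S4 at the transition state, a bond order of 1.41 for C5-C2 and a bond order of 1.26 for C7-C5. Where has the charge gone? The substrate has taken up electron density at the saddle point, and the thioglycolate thiolate has given up electron density at the transition state.

That leaves the distance. The product side has C2-S4 of length 1.90 Å at the end of the path. The optimised saddle point shows C2-S4 at 2.34 Å at the saddle point; the forecast of 2.45 Å for C2-S4 ended up 0.11 Å too long. One barrier of the step, forward or back, lies near the error of the method. The saddle point lies below the separated partners.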